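`COC[C:4]1=[CH:1][CH2:3][S:8][CH:9]=[CH:5]1`

We begin with what the drawing gives us. The ring has six atoms: C4, C1, C3, S8, C9 and C5. C4 carries a methoxymethyl group and a double bond to C1, which bears one hydrogen. C3 is the saturated ring carbon, a methylene joined to C1 on one side and to S8 on the other. Beyond the sulfur, C9 and C5 are joined by a double bond, and C5 is bonded to C4.

We write the step as `COC[C:4]1=[CH:1][CH2:3][S:8][CH:9]=[CH:5]1>>COC/[C:4]([CH:1]=[CH2:3])=[CH:5]/[CH:9]=[S:8]`.

The step drawn here, read from left to right, is a six-electron ring opening of a 2H-thiopyran, in which the bond from sulfur to the saturated ring carbon breaks, to an open-chain thiocarbonyl compound with a cis middle double bond.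

Let us read across the arrow. S8-C3 breaks. S8-C9 rises to a double bond, C3-C1 rises to a double bond and C4-C5 rises to a double bond. C1-C4 drops to a single bond, and C5-C9 drops to a single bond. The methoxymethyl group stays on C4.

We take the saddle point and the minima on both sides as optimised at B3LYP-D3(BJ)/def2-SVP, in the gas phase. Every other level on our board is a single point on those geometries. How high is the barrier at each level? What reaction energy goes with it? And how far does each barrier at a single point lie from the one at the geometry's own level?

Unless something else is named, barriers are counted from the reactant at its lowest located minimum and given in electronic energy, in the gas phase, at B3LYP-D3(BJ)/def2-SVP. Opening the ring on this path meets a barrier of 24.2 kcal/mol at B3LYP-D3(BJ)/def2-SVP in the gas phase, in electronic energy, above the reactant at its lowest located minimum. The first single point on our board brings a barrier of 32.2 kcal/mol at ωB97M-V/def2-TZVP//B3LYP-D3(BJ)/def2-SVP in the gas phase, in electronic energy, above the reactant at its lowest located minimum. The second single point brings a barrier of 29.9 kcal/mol at ωB97X-D/6-311+G(d,p)//B3LYP-D3(BJ)/def2-SVP in the gas phase, in electronic energy, above the reactant at its lowest located minimum.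

Now we turn to the open chain. The calculation arrives at a reaction energy of 14.4 kcal/mol at B3LYP-D3(BJ)/def2-SVP in the gas phase, in electronic energy, between the reactant and the product, each at its lowest located minimum. The first single point on those minima yields a reaction energy of 20.1 kcal/mol at ωB97M-V/def2-TZVP//B3LYP-D3(BJ)/def2-SVP in the gas phase, in electronic energy, between the reactant and the product, each at its lowest located minimum. The second yields a reaction energy of 17.6 kcal/mol at ωB97X-D/6-311+G(d,p)//B3LYP-D3(BJ)/def2-SVP in the gas phase, in electronic energy, between the reactant and the product, each at its lowest located minimum.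

Back to the saddle point, taking the levels in the same order. From B3LYP-D3(BJ)/def2-SVP to ωB97M-V/def2-TZVP//B3LYP-D3(BJ)/def2-SVP the barrier, counted from the reactant at its lowest located minimum, rises by 8.0 kcal/mol; both barriers are in electronic energy in the gas phase. Next on the board, from B3LYP-D3(BJ)/def2-SVP to ωB97X-D/6-311+G(d,p)//B3LYP-D3(BJ)/def2-SVP the barrier, counted from the reactant at its lowest located minimum, rises by 5.7 kcal/mol; both barriers are in electronic energy in the gas phase.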